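`CC[C:4](/[CH:5]=[N:9]/c1ccc(F)cc1)=[N+:1]=[N-:7]`

What happens as this open diazo chain closes up, and how high is the climb?

Begin with the drawing. An ethyl group sits on C4, a hydrogen sits on C5, and a fluorophenyl ring sits on N9, while N1 and N7 are the two nitrogens of the diazo unit, with N7 at its end: `CC[C:4](/[CH:5]=[N:9]/c1ccc(F)cc1)=[N+:1]=[N-:7]>>CC[c:4]1[cH:5][n:9](-c2ccc(F)cc2)[n:7][n:1]1`

As drawn, from left to right, this step is a ring closure of an alpha-diazoimine to a 1,2,3-triazole.

Look at what has to change. One bond has to form, N9-N7, and no bond has to break. The product ring holds five atoms: C4, C5, N9, N7 and N1.

From these structures the forecaster reasoned that the new ring should release a great deal of energy. It reasoned that the transition state should then come early, with a long N9-N7 distance and a diazo unit hardly reorganised. The forecaster expected the barrier to stem mainly from lost conjugation as the chain twists into a ring-like arrangement, and it expected some entropic cost from restricting the rotation.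

Now to the saddle point itself. Bond orders are Wiberg bond orders in the IAO basis and charges are IAO charges, at B3LYP-D3(BJ)/def2-SVP. The optimised structure has a single imaginary frequency of 167i cm-1 and an N9-N7 distance of 2.29 Å at the transition state. Concerning this contact between the two nitrogens, the forecast of 2.05 Å for N9-N7 is 0.24 Å shorter than the calculated value.

How far has the new bond come at this point? The saddle point shows N9-N7 with a bond order of 0.30, and N9-N7 has covered 20% of the way to its product bond order. And what of the other bonds along the chain? In the calculation they stand at N1-N7 with a bond order of 2.22, N9-C5 with a bond order of 1.63 and C5-C4 with a bond order of 1.23. The saddle point is early, and the path runs in one stage.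

That leaves the height. Unless something else is named, barriers are counted from the minimum at the reactant end of the path and given in free energy (low modes after Grimme, 1 atm), in the gas phase, at ωB97M-V/def2-TZVP//B3LYP-D3(BJ)/def2-SVP. The climb comes out as a 9.5 kcal/mol barrier in free energy (low modes after Grimme, 1 atm) above the minimum at the reactant end of the path at ωB97M-V/def2-TZVP//B3LYP-D3(BJ)/def2-SVP in the gas phase. The blind forecast of 14.0 kcal/mol for the barrier in free energy (low modes after Grimme, 1 atm) above the minimum at the reactant end of the path at ωB97M-V/def2-TZVP//B3LYP-D3(BJ)/def2-SVP in the gas phase lies 4.5 kcal/mol over the calculated value. The path ends with a reaction energy that comes to -22.5 kcal/mol in free energy (low modes after Grimme, 1 atm) between the minima at the two ends of the path at ωB97M-V/def2-TZVP//B3LYP-D3(BJ)/def2-SVP in the gas phase.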